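The organic partner is a biimidazole dialdehyde, drawn beside a ruthenium hydride complex with an amino alkoxide ligand: `O=Cc1c[nH]c(-c2nc([CH:1]=[O:4])c[nH]2)n1.[RuH:6]<-1<-2<-3<-4<-5<-6(<-[c]7(C(C)C)[cH]5[cH]4[c]1([cH]3[cH]72)C)[O]CC[NH:5]6C>>O=Cc1c[nH]c(-c2nc([CH2:1][OH:4])c[nH]2)n1.[Ru:6]<-1<-2<-3<-4<-56(<-[c]7([cH]1[cH]2[c]5(C(C)C)[cH]3[cH]74)C)[O]CC[N:5]6C`. The aldehyde group C1-O4 sits on an imidazole ring, apart from Ru6 in the drawing, and the second aldehyde group, on the other imidazole ring, keeps its form in the final structure. At the start and at the end the two molecules lie together as one complex. An arrow in the drawing marks a ligand atom that lends electrons to the metal, and neighbouring carbons with arrows are held side-on as one unit. The ligands on Ru6 at the start include cymene and an amino alkoxide. Ru6 also holds H6, and N5, the amine nitrogen of the chelate, holds H5. The step is a transfer of two hydrogens, one from ruthenium and one from nitrogen, to a carbonyl group. As drawn, C1-H6 and O4-H5 form while Ru6-H6 and N5-H5 break. OrbMol v2 (a neural network potential) yielded both energies and geometries. In the arrangement computed, the aromatic ring on C1 points away from the ring ligand of Ru6.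

The forecaster had the structures, the type of step, the method and a remark on the start, and no number. The forecaster reasoned that the hydride on the metal and the polarized proton on the amine nitrogen could be delivered across the carbonyl in one outer-sphere step, through a single ring of atoms. It judged the aldehyde carbon unhindered and, taking its heteroaromatic group for electron-poor (probably a mistake, as the imidazole ring is π-rich and donates to the carbonyl), a good hydride acceptor, and it saw no steric clash with the cymene in this arrangement. It reasoned that the alkoxide arm, a strong donor, made the hydride richer and could later relieve the electron-poor metal. It expected a hydrogen-bonded start with O4 already attracted to H5, and it judged that losing part of that attraction on the way up still left the barrier small. It expected hydride transfer to dominate the saddle point, with the proton following late or nearly in concert, the forming carbon-hydrogen link still well stretched and the metal-hydrogen link only a little lengthened. It reasoned that reducing what it took for an activated aldehyde was favourable and that the unsaturated amido metal left behind was a cost, softened by donation from N5 and the alkoxide oxygen and by the new alcohol's hydrogen bond to the ligand, and it expected the step to run slightly downhill.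

OrbMol v2 imitates ωB97M-V/def2-TZVPD; a small network trained at that level on like steps corrected the electronic energies. Zero-point energy is left out of the electronic energies, and a hydrogen moves in this step. The scale is gas-phase electronic energy, from the starting form. The step faces an activation barrier of 11.4 kcal/mol. A single arrangement and conformer of the partners was followed, and a lower one may exist. The end lies 5.6 kcal/mol below the start, and the same saddle point gives 17.0 kcal/mol for the reverse step.

The geometry comes next, first for the travelling hydrogens and then for the frame around them. C1-H6 is 1.20 Å at the top of the barrier, and Ru6-H6 is 1.95 Å at the top of the barrier. O4-H5 is 1.40 Å at the top of the barrier, and at the top of the barrier N5-H5 measures 1.13 Å. O4-C1 is 1.33 Å at the top of the barrier, and Ru6-N5 measures 2.12 Å at the top of the barrier. The angle Ru6-H6-C1 is 152° at the top of the barrier, and the angle N5-H5-O4 measures 171° at the top of the barrier. The hydride still bridges metal and carbon at the transition state, nearer to carbon, while the proton is on the move. A stop on the way, at an ion pair in which only the hydride has moved, is not ruled out by this method, and it would mean a second saddle point. Bond lengths at the start and the end are left out, as too few were checked. The remaining steps of the cycle were not calculated.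

The forecast is marked last. On the barrier the forecaster said 7.0 kcal/mol, which is 4.4 kcal/mol too low, and the guess for end minus start, -3.0 kcal/mol, proved 2.6 kcal/mol too high. The guess for C1-H6 at the saddle point, 1.60 Å, lay 0.40 Å too long, and on Ru6-H6 at the transition state the forecaster named 1.72 Å, which is 0.23 Å too short.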